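`FC(F)[C+]([CH:2]=[CH2:5])[CH:4]=[CH2:1]`

Both reactions start from a cation whose central carbon carries the formal positive charge and bears two vinyl arms. One arm consists of C2 and its methylene end C5, the other of C4 and its methylene end C1. In both reactions the two methylene ends join: C5-C1 forms, C5-C2 drops to a single bond, and C4-C1 drops to a single bond. The drawn product is a five-membered ring. In it the formal positive charge stands on C2, and a double bond joins C4 to the carbon that bears the group.

One thing differs, the third substituent on the central carbon: a difluoromethyl group in `[CH2:5]=[CH:2][C+]([CH:4]=[CH2:1])C(F)F` and a 3-furyl ring in `[CH2:5]=[CH:2][C+]([CH:4]=[CH2:1])c1ccoc1`. The central carbon is bonded to C2 and C4 and stands two bonds away from C5 and C1, the atoms of the new bond. The group itself gains and loses no bond. How high is the barrier with each group? How long is the new bond at each saddle point, and where does each reaction end?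

Energies are given in electronic energy at ωB97M-V/def2-TZVP//B3LYP-D3(BJ)/def2-SVP in the gas phase, unless something else is named, and a barrier is counted from the reactant at its lowest located minimum. In the calculation, from the 3-furyl member to the difluoromethyl member the barrier in electronic energy above the reactant at its lowest located minimum at ωB97M-V/def2-TZVP//B3LYP-D3(BJ)/def2-SVP in the gas phase goes down by 11.8 kcal/mol, from 14.3 kcal/mol to 2.5 kcal/mol. For comparison, the barrier in electronic energy above the reactant at its lowest located minimum at B3LYP-D3(BJ)/def2-SVP in the gas phase for the 3-furyl member, 16.1 kcal/mol, is higher than that for the difluoromethyl member, 6.1 kcal/mol.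

Now the saddle points, beginning with the one bond that the ring closure creates. How far apart do C5 and C1 stand at each of them? C5-C1 at the transition state of the difluoromethyl member, 2.30 Å, is longer than that bond at the transition state of the 3-furyl member, 2.11 Å. Next comes the place of each saddle point along the path, and for any talk of bond change, the bond orders are of Wiberg's kind, in the IAO basis, at B3LYP-D3(BJ)/def2-SVP. Here the transition state of the difluoromethyl member is early, while the transition state of the 3-furyl member is central. At the end of the path, with the ring closed, the reaction energy in electronic energy between the separate, relaxed molecules of the two sides at ωB97M-V/def2-TZVP//B3LYP-D3(BJ)/def2-SVP in the gas phase for the 3-furyl member, -10.6 kcal/mol, is higher than that for the difluoromethyl member, -28.6 kcal/mol.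

Does the C5-C1 distance at the transition state go along with the barrier in this pair?

In this pair the lower barrier in electronic energy above the reactant at its lowest located minimum at ωB97M-V/def2-TZVP//B3LYP-D3(BJ)/def2-SVP in the gas phase goes with the longer C5-C1 distance at the transition state.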